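In `C[C:1](=[CH2:6])[CH2:3][O:7][S@:9](=O)c1ccco1>>C[C:1]([CH2:6][S:9](=O)(c1ccco1)=[O:7])=[CH2:3]` the bond to make is C6-S9 and the bond to break is C3-O7. As drawn, from left to right, this step is a [2,3] rearrangement of an allyl sulfinate to an allyl sulfone. Read the left side first: C1 carries a methyl group, a double bond to the methylene end C6, and the methylene C3. C3 holds O7, O7 holds S9, and S9 carries a furan ring and a second oxygen. On the right side, S9 is bonded to C6 and keeps its furan ring, so the sulfur ends up at the other end of the three-carbon unit from where the oxygen was attached. The carbon double bond has to move as well: C6-C1 drops to a single bond and C1-C3 rises to a double bond. O7-S9 rises to a double bond too. The furan ring and the methyl group are drawn alike on both sides.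

The saddle point and the minima on either side of it were optimised at B3LYP-D3(BJ)/def2-SVP in the gas phase, and every other level here is a single point on those structures. At the saddle point the reacting atoms form a ring of five atoms. A barrier always belongs to some level, and anyone planning around one wants to see what a change of level does to it. How high is the barrier for this step? How far apart do the levels put it? Where does the sulfone stand against the sulfinate at each level? For what comes next, the level is B3LYP-D3(BJ)/def2-SVP in the gas phase, the energies are given in electronic energy and a barrier is counted from the reactant at its lowest located minimum, unless something else is named.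

The step faces a 38.9 kcal/mol barrier above the reactant at its lowest located minimum, in electronic energy at B3LYP-D3(BJ)/def2-SVP in the gas phase. Swapping the basis set gives a 32.2 kcal/mol barrier above the reactant at its lowest located minimum, in electronic energy at B3LYP-D3(BJ)/def2-TZVP//B3LYP-D3(BJ)/def2-SVP in the gas phase. A second functional on the original basis set gives a 40.4 kcal/mol barrier above the reactant at its lowest located minimum, in electronic energy at PBE0-D3(BJ)/def2-SVP//B3LYP-D3(BJ)/def2-SVP in the gas phase. A third functional on that basis set gives a 45.4 kcal/mol barrier above the reactant at its lowest located minimum, in electronic energy at ωB97X-D/def2-SVP//B3LYP-D3(BJ)/def2-SVP in the gas phase.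

Now the two ends of the step. The starting pair of functional and basis set brings a reaction energy of 5.1 kcal/mol between the reactant and the product, each at its lowest located minimum, in electronic energy at B3LYP-D3(BJ)/def2-SVP in the gas phase. The swapped basis set brings a reaction energy of -8.9 kcal/mol between the reactant and the product, each at its lowest located minimum, in electronic energy at B3LYP-D3(BJ)/def2-TZVP//B3LYP-D3(BJ)/def2-SVP in the gas phase. The second functional brings a reaction energy of 1.1 kcal/mol between the reactant and the product, each at its lowest located minimum, in electronic energy at PBE0-D3(BJ)/def2-SVP//B3LYP-D3(BJ)/def2-SVP in the gas phase. The third brings a reaction energy of 3.2 kcal/mol between the reactant and the product, each at its lowest located minimum, in electronic energy at ωB97X-D/def2-SVP//B3LYP-D3(BJ)/def2-SVP in the gas phase.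

Last come the shifts of the barrier, in the same sequence. For the basis set, in electronic energy in the gas phase, the change from B3LYP-D3(BJ)/def2-SVP to B3LYP-D3(BJ)/def2-TZVP//B3LYP-D3(BJ)/def2-SVP lowers the barrier, counted from the reactant at its lowest located minimum, by 6.7 kcal/mol. For the second functional, in electronic energy in the gas phase, the change from B3LYP-D3(BJ)/def2-SVP to PBE0-D3(BJ)/def2-SVP//B3LYP-D3(BJ)/def2-SVP raises the barrier, counted from the reactant at its lowest located minimum, by 1.5 kcal/mol. For the third, in electronic energy in the gas phase, the change from B3LYP-D3(BJ)/def2-SVP to ωB97X-D/def2-SVP//B3LYP-D3(BJ)/def2-SVP raises the barrier, counted from the reactant at its lowest located minimum, by 6.5 kcal/mol.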